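Which bonds form and which break? The first reaction is `C[C-:13](C[CH3:7])/[NH+:2]=[CH:9]\N>>C[C:13]1([NH:2][CH2:9]N)C[CH2:7]1`, and the second reaction is `C[C:5](=[CH2:8])/[CH:1]=[CH:4]/N>>C[C:5]1=[CH:1][C@H:4](N)[CH2:8]1`. I take them in that order. In the first reaction I count two new bonds and one lost bond. C13-C7 forms. C9-H7 forms. C7-H7 breaks. H7 stands in two of those three bonds. In the second reaction I count one new bond and none lost. C4-C8 forms. C5-C8 drops to a single bond. C1-C4 drops to a single bond. C5-C1 rises to a double bond. A hydrogen stands in none of those four bonds. Every hydrogen of the second reaction stays on its atom.

Now I read each molecule, left side of the first reaction to begin with. C13 is the carbon with the formal minus. It bears a methyl group and an ethyl group. C7 is the methyl carbon at the end of that ethyl group. C7 carries three hydrogens, and H7 is one of them. The third substituent on C13 is N2. N2 carries one hydrogen and the formal plus. N2 is doubly bonded to C9. C9 carries one hydrogen and an amino group. I count five carbons and two nitrogens. The two formal charges sit on neighbouring atoms and cancel, so the molecule is neutral overall.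

Then the right side. It holds a ring of three carbons: C13, the methylene from the middle of the ethyl group, and C7. C13 still bears the methyl group and still bonds to N2. I see a single line at C13-N2 on both sides of the drawing. N2 still carries its one hydrogen, and its formal plus is gone. The formal minus on C13 is gone too. N2 and C9 are now joined by a single line. C9 carries two hydrogens, its own and the former H7, and it keeps the amino group. C7 has two hydrogens left. H7 travels from C7 to C9, and along the chain of the left side those two atoms are four bonds apart. Two things stand at the end that were missing at the start: a three-membered carbon ring, and a methylene between two nitrogens. The atom count is the same on both sides.

Now the left side of the second reaction. It is a diene, and its chain runs C8, C5, C1, C4. C8 is a terminal methylene, doubly bonded to C5. C5 bears a methyl group. C1 carries one hydrogen and stands next to C5. C4 carries one hydrogen and an amino group. The double bond between C1 and C4 is drawn with a fixed geometry. I count five carbons and one nitrogen. No atom carries a formal charge.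

On the right side I find a ring of four carbons: C5, C1, C4 and C8. The two ends of the diene, C4 and C8, are now bonded to each other. The ring holds one double bond, between C5 and C1: a cyclobutene. C5 keeps the methyl group. C4 keeps the amino group and its hydrogen, and the drawing marks it as a stereocentre. C8 is now a ring methylene. New at the end are the four-membered ring and that stereocentre; of the two double bonds one is left.

Now the two drawings side by side. Each reaction closes a ring of carbon atoms with one new carbon-carbon bond. Each product has a methyl group on a ring carbon. Each molecule carries an amino group outside the ring. Each has five carbons. The ring sizes differ: three carbons in the first reaction, four in the second. The first reaction starts from a molecule with formal charges, the second reaction from one without. C7 starts as a saturated methyl carbon. C8 starts as one end of a double bond. The nitrogen count differs as well: two against one. Looking at the atoms in the changing bonds, in the first reaction a hydrogen is among the atoms whose bonds form or break, in the second reaction none is; both start from one molecule and end as one; the two are paired because their electronic barriers lie within 5.0 kcal/mol, their heavy atoms within three, they share no molecule and are not of one class.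

Each barrier is counted from the minimum at the reactant end of the path; all stand at ωB97M-V/def2-TZVP on geometries from B3LYP-D3(BJ)/def2-SVP in the gas phase. Temperature 298.15 K; zero-point and thermal terms from a frequency calculation at B3LYP-D3(BJ)/def2-SVP. The first reaction's barrier in kcal/mol: electronic energy 32.8; with zero-point energy 30.1; enthalpy 29.4; free energy (harmonic, 1 atm) 31.4; free energy (low modes after Grimme, 1 M) 31.1. For the second reaction, in kcal/mol: 36.1 in electronic energy, 35.1 with zero-point energy, 34.7 as an enthalpy, 35.6 as a free energy (harmonic, 1 atm), 35.6 as a free energy (low modes after Grimme, 1 M). Moving the standard state from 1 atm to 1 M leaves both free-energy barriers as they are: in each reaction one species goes in and one saddle point comes out. The low modes' treatment after Grimme moves the first reaction's barrier by -0.3 and the second's by 0.0 kcal/mol in the last step, apart from the standard state.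

The second reaction's barrier is the higher in both: by 3.3 kcal/mol in electronic energy and by 4.5 kcal/mol in free energy (low modes after Grimme, 1 M), a gap wider by 1.2 kcal/mol. Zero-point energy changes the first reaction's barrier less the second's by -1.7, the step to enthalpy by -0.3, the step to free energy by +1.1 and the last step by -0.3 kcal/mol: -1.2 kcal/mol in all, from -3.3 kcal/mol in electronic energy to -4.5 kcal/mol in free energy (low modes after Grimme, 1 M); a plus raises the first reaction's barrier against the second's. No other step moves the gap as far as zero-point energy does; in 74 of every 100 pairs of this kind (a hydrogen at the changing bonds in one reaction alone; both from one molecule to one) drawn as this one is, computed alike, in which one step leads at all, the same step leads; what zero-point energy gives, the step to free energy takes back in part. Adding zero-point energy moves the first reaction's barrier by -2.7 and the second reaction's by -1.0 kcal/mol: the first reaction's step is the lower by 1.7 kcal/mol.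

C7-H7 sits on the methyl carbon of the ethyl group that hangs from C13. In the calculation, the first reaction has twelve modes above 2,500 cm-1 in the reactant and eleven at the saddle point; the second has nine and nine; in both the first count equals the number of bonds to hydrogen atoms; C7-H7, the one bond to hydrogen that breaks in the first reaction, stands beside one such mode that is missing at its saddle point; the second reaction has no bond to hydrogen that breaks and keeps every such mode. Both drawings hang every hydrogen on carbon or nitrogen, and I split their stretches from everything else: of the two zero-point steps the modes above 2,500 cm-1 give -4.1 in the first reaction and -0.1 kcal/mol in the second, 4.0 kcal/mol apart, the lower in the first reaction; all other modes together give +1.4 in the first and -0.9 kcal/mol in the second. My pair puts one hydrogen that travels between two carbons against a diene whose hydrogens all stay on their atoms: the zero-point step is the lower where a hydrogen is among the atoms whose bonds form or break, as in 79 of 100 pairs of this kind; here every pair of the kind is counted, whichever step leads, and only the two zero-point steps are compared. Stretches of bonds to hydrogen make up the modes above 2,500 cm-1; the first reaction's saddle point has one such stretch fewer than the reactant, that of the bond to hydrogen that breaks, and that stretch's zero-point energy comes off the barrier; the modes above 2,500 cm-1 put 4.0 kcal/mol between the two zero-point steps, and all other modes together take back 2.3 kcal/mol of it.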